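How high is the barrier when palladium pulls a hydrogen off this side chain, at this point in our catalytic cycle? Here is the step: `[Pd:5]([Cl:1])(<-[P:4](c1ccccc1)(c1ccccc1)c1ccccc1)[C@@H:3](C(=O)OC)[CH2:6]c1ccccc1COc1cc(nc2c1cc(cc2)OC)C>>[PdH:5]<-1([Cl:1])(<-[CH:3](=[CH:6]1c1ccccc1COc1c2c(ccc(OC)c2)nc(c1)C)C(=O)OC)<-[P:4](c1ccccc1)(c1ccccc1)c1ccccc1`. The step is a beta-hydride elimination at palladium. In the starting complex Pd5 holds triphenylphosphine and chloride. The carbon C3 sits on Pd5 and carries a methyl ester, and its neighbour C6 holds H6 and a benzene ring. That ring leads through a methylene and an oxygen to a quinoline bearing a methyl and a methoxy group. Behind both energies and geometries stands the neural network potential OrbMol v2. By the drawing, Pd5-H6 forms, and C6-H6 breaks; C6 joins Pd5 as part of the bound alkene. In the end drawing the chain stays whole, with the ester still on C3 and the benzene ring still on C6, and the quinoline nitrogen stays off the metal in both drawings.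

Is H6 already in touch with the metal before the step begins? The drawing omits it, but at the start H6 and C6 are already held by Pd5, an agostic contact. How do the groups around Pd5 sit, each against the other? On Pd5, C3 lies opposite P4 at the start and the former H6 opposite Cl1 at the end, and no rearranged form was computed. And how do the ester and the benzene ring lie on the new alkene? The bound alkene ends with its two groups on one side of the double bond.

Take the travelling hydrogen first. C6-H6 is 1.17 Å in the reactant form and 1.71 Å in the transition structure; Pd5-H6 moves from 1.55 Å in the transition structure to 1.53 Å in the product form. Now the carbons. Pd5-C6 moves from 2.34 Å in the reactant form to 2.25 Å at the transition state. Pd5-C3 reads 2.14 Å in the transition state, against 2.01 Å in the reactant form and 2.31 Å in the product form. C3-C6 measures 1.41 Å at the saddle, against 1.50 Å in the reactant form and 1.36 Å in the product form. Then the ligands. At the saddle point Pd5-P4 reads 2.31 Å; it is 2.38 Å in the reactant form and 2.25 Å in the product form; Pd5-Cl1 is 2.31 Å in the reactant form, 2.36 Å at the saddle and 2.41 Å in the product form.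

OrbMol v2 was fitted to ωB97M-V/def2-TZVPD; a small network taught at this level on similar steps corrected the electronic energies. Now back to the opening question. The measure is gas-phase electronic energy, from the first minimum, except where stated. The step passes through a saddle point 6.6 kcal/mol above the start in electronic energy, and the same climb costs a barrier that comes to 5.8 kcal/mol in free energy (298 K, one atmosphere, low modes after Grimme). One starting conformer underlies the barrier. Counted from the start, the final form is 4.2 kcal/mol higher in electronic energy. Thermal terms come from the potential without the correction. In free energy at 298 K the end lies at 3.7 kcal/mol against the start. Keep this in your notebook beside the figures. One barrier of the step, forward or back, lies near the method's error. Zero-point energy is left out of the electronic energies, and a hydrogen moves in this step.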